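`CN(C)C(=O)c1ccc[c:4]([N:8]=[N+:6]=[N-:7])[n:2]1`

What happens when the azide on this pyridine closes onto the ring nitrogen, and how high is the barrier?

Let us start with what the drawing tells us. The ring is a pyridine, and its nitrogen is N2. Two carbons flank N2. One of them, C4, carries the azide chain, whose atoms run N8, N6, N7 counted from the ring; the other carries the dimethylamide group. The remaining three ring carbons carry hydrogen only. The azide is drawn with a positive N6 and a negative N7.

Here is the step as drawn: `CN(C)C(=O)c1ccc[c:4]([N:8]=[N+:6]=[N-:7])[n:2]1>>CN(C)C(=O)c1ccc[c:4]2[n:8][n:6][n:7][n:2]12`.

As drawn, from left to right, this step is an azide-tetrazole ring closure.

Now compare the two sides atom by atom. N7, the end of the chain, is bonded to N6 alone on the left and to both N6 and N2 on the right, so N2-N7 is the one new bond. As drawn, no bond breaks. The product has a ring of five atoms, four nitrogens and one carbon, fused to the six-membered ring. C4-N8 and N6-N7 stand in that new ring as well, and the dimethylamide group stays on the carbon next to N2. The positive and negative marks of the azide are absent from the right-hand side.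

The drawing leaves several things open. Where on the path does the transition state lie? How many stages does the path have? How high is the barrier, and where does the product end lie relative to the reactant end?

To follow the new bond we need a measure of bonding and a convention for energies. Bond orders are Wiberg bond orders in the IAO basis. For the energies, what follows is electronic energy at B3LYP-D3(BJ)/def2-SVP in the gas phase wherever nothing else is named, with each barrier counted from the minimum at the reactant end of the path.

Now walk along the path. The thing to look at is the distance between the chain end N7 and the ring nitrogen N2: at 4% of the stretch of the path in which the bonds change the electronic energy at B3LYP-D3(BJ)/def2-SVP in the gas phase is 14.9 kcal/mol above the minimum at the reactant end of the path, with N2-N7 at 2.42 Å (bond order 0.10).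

Next, the summit. Where does the transition state lie? The transition state lies at 49% of the stretch of the path in which the bonds change. Set against the bond changes, judged by how far the bond changes have come, the transition state is early. And where does the new bond reach its midway mark? N2-N7 is half changed at 60% of the stretch of the path in which the bonds change.

Return to the transition state and look at the same pair of atoms, N2 and N7: at 49% of the stretch of the path in which the bonds change the electronic energy at B3LYP-D3(BJ)/def2-SVP in the gas phase is 21.1 kcal/mol above the minimum at the reactant end of the path, with N2-N7 at 1.97 Å (bond order 0.46).

Next, at 49% of that stretch the path is not yet at its end: the energy there lies 18.4 kcal/mol above the minimum at the product end of the path. The step has a reaction energy of 2.7 kcal/mol in electronic energy between the minima at the two ends of the path at B3LYP-D3(BJ)/def2-SVP in the gas phase.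

How many stages does the path have? The path runs in one stage. And how high is the barrier? The calculation gives a barrier in electronic energy above the minimum at the reactant end of the path at B3LYP-D3(BJ)/def2-SVP in the gas phase that comes to 21.1 kcal/mol, set beside a barrier in electronic energy above the minimum at the reactant end of the path at ωB97M-V/def2-TZVP//B3LYP-D3(BJ)/def2-SVP in the gas phase that comes to 20.2 kcal/mol. On the same geometries the more reliable ωB97M-V/def2-TZVP gives this step a reaction energy of -3.2 kcal/mol. In electronic energy the step is therefore downhill, not uphill.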